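`C1OC[C@@H](OC)[C@H](C1)N[C@H]1C[C@@]2(C(N3Cc4cc(C(F)(F)F)cnc4CC3)=O)[C@H]([CH2:3][N:1]([C:2]([CH3:5])=[O:4])[CH2:6]2)C1`

Begin at the methoxy group on the six-membered ring that contains oxygen. The neighbouring ring carbon carries a secondary amine, whose nitrogen leads into a five-membered carbocycle. That carbocycle shares a bond with a second five-membered ring, and the shared edge joins a quaternary carbon to a carbon bearing one hydrogen. The quaternary carbon also carries a carbonyl group whose amide nitrogen closes a six-membered ring fused to a pyridine ring with a trifluoromethyl group. The second five-membered ring holds N1 between the methylenes C3 and C6, with C6 attached to the quaternary carbon and C3 attached to the other ring-fusion carbon. On N1 sits an acetyl group: carbonyl carbon C2, oxygen O4, methyl C5. The bond C2-N1 is the moving part. The step is a turn around the bond from carbon to nitrogen in a tertiary amide. The side of O4 is held by C6 before the turn and by C3 after the turn. Structures and energies were obtained with OrbMol v2 (a neural network potential).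

Given the kind of step, the drawing and a short note on the start, and no number, the forecaster read an ordinary tertiary acetamide of the pyrrolidine type and tied the barrier chiefly to the loss of conjugation between the nitrogen lone pair and the carbonyl. The forecaster reasoned that a five-membered ring held nitrogen almost planar and conjugated well, which made rotation slightly harder than in open dimethyl analogues. Two small corrections were then set against each other: an isolated molecule gave the polar ground state no extra stabilisation, which trimmed the barrier, while electronic energies without zero-point correction tended to sit a little higher. The two rotamers seemed to differ only remotely, C6 lying beside the quaternary carbon and C3 beside the tertiary one, and the forecaster placed the two ends near each other in energy. The ring tied back its substituents, the forecaster judged, and neither methylene pressed hard on C5 or O4, which left little steric relief at the saddle point. There the forecaster pictured N1 pyramidalised, its lone pair lying roughly in the carbonyl plane, and the C2-N1 bond stretched to about a normal single bond to an acyl carbon.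

OrbMol v2 imitates ωB97M-V/def2-TZVPD. C2-N1 goes from 1.36 Å through 1.44 Å at the saddle point to 1.36 Å. For the axis at the transition state the guess, 1.44 Å, equals what was computed. At the transition state the total of the bond angles around N1 comes to about 335°; it is 359° before the turn and 360° after the turn. At the saddle point both groups on N1 lean toward O4, one on each face of the carbonyl plane. The dihedral angle O4-C2-N1-C3 is about -170° before the turn, 60° at the saddle and about 5° after the turn. The torsion angle O4-C2-N1-C6 moves from about -5° before the turn to -62° at the transition state and to about 175° after the turn. At the transition state C2-O4 measures 1.21 Å; it is 1.22 Å before the turn and 1.22 Å after the turn. At the transition state C2-C5 stands at 1.50 Å; it is 1.51 Å before the turn and 1.51 Å after the turn. The measure is gas-phase electronic energy, from the starting form. The turn passes over a barrier of 18.1 kcal/mol. The barrier belongs to a single initial conformer. The step ends 1.0 kcal/mol above its start, which leaves 17.1 kcal/mol for the reverse step. The guess for the barrier, 18.0 kcal/mol, ended up 0.1 kcal/mol too low. Only one of the two paths over the top was computed.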